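In `C=C([C:2](O)=[O:7])[C:6](C)([CH:5]=C)[NH2:3]>>[H]/[N:3]=[C:6](\C)C(=C)[C:2](O)([OH:7])[CH:5]=C` the bonds to be made are C2-C5 and O7-H3, and the bonds to be broken are C6-C5 and N3-H3. A carbon-carbon bond forms, a hydrogen-oxygen bond forms, a carbon-carbon bond breaks, a hydrogen-nitrogen bond breaks, a carbon-nitrogen single bond becomes a double bond and a carbon-oxygen double bond becomes a single bond: this step and the other members of its class, steps that start from one molecule, taken from a public data set and computed anew, share this pattern of bonds. The class takes in which changing bonds share an atom and leaves out all else in a structure; in size the members go up to 10 non-hydrogen atoms.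

What are you looking at on the left? It is an open-chain carboxylic acid with no ring anywhere in it. C2 is the acid carbon: it bears a hydroxyl group, the double bond to O7, and a bond to an unlabelled alkene carbon with a methylene end. That alkene carbon joins C2 to C6. And what sits on C6? You find a methyl group, the vinyl group that starts at C5, and the amino group on N3, whose two hydrogens include H3. N3 and C5 both sit on C6, and C2 stands three bonds away from C5.

What has to happen at these atoms? The vinyl group gives up C6 and takes C2 as its new partner through C5, while H3 leaves N3 for O7. C6-N3 rises to a double bond and C2-O7 drops to a single bond. At the saddle point the reacting atoms form a ring of six atoms.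

Where does that leave you on the right? In the product, `[H]/[N:3]=[C:6](\C)C(=C)[C:2](O)([OH:7])[CH:5]=C`, C2 now bears two hydroxyl groups and the vinyl group, and the imine carbon C6 is bound to N3, which bears one hydrogen.

On geometries from B3LYP-D3(BJ)/def2-SVP throughout: electronic energies in the gas phase, with barriers from the minimum at the reactant end of the path. At M06-2X/def2-TZVP this step's barrier is 70.1 kcal/mol, at ωB97M-V/def2-TZVP 70.4 kcal/mol: a move by +0.3 kcal/mol. For that change the class's median is +0.2 kcal/mol over 60 steps computed alike; eight of ten lie between -0.9 kcal/mol and +2.9 kcal/mol; this step lies inside that span. The class's median move is small, +0.2 kcal/mol, so it is the allowance that counts; take the barrier at M06-2X/def2-TZVP of a next step computed alike and add the median of its class; the barrier at ωB97M-V/def2-TZVP should lie within 2.7 kcal/mol of that: in the class itself that held for eight of ten or more of the steps. Taken as it is, this step's barrier at M06-2X/def2-TZVP misses the one at ωB97M-V/def2-TZVP by 0.3 kcal/mol; the sum with the median, 70.3 kcal/mol, is 0.1 kcal/mol off, within the allowance. The 60 steps counted include this step.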